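How high is the barrier of this sulfur alkylation, when one saddle point seems to carry several different numbers?

Let us begin with the drawing, since everything can be read forward from it: `C[S:7]Cc1ccco1.C1C[CH:5]([Br:4])C1>>C[S@@+:7](Cc1ccco1)[CH:5]1CCC1.[Br-:4]`. A methyl group and a methylene group sit on S7, and that methylene group is joined to a furan ring. The other partner is built on a ring of four carbons. C5 is the ring carbon that bears Br4, and it also carries one hydrogen. The S7-C5 bond forms and the C5-Br4 bond breaks, so S7 ends up with three carbon neighbours and a positive charge, and Br4 leaves as bromide.

The step drawn here, read from left to right, is a bimolecular alkylation of a sulfide by an alkyl halide to a sulfonium salt.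

Here is what a forecaster reasoned from the structures alone. The forecaster expected S7 to be a moderately good nucleophile. The forecaster thought the furan ring would pull mildly on S7 and would slightly reduce its nucleophilicity. It reasoned that C5 would resist flattening at the saddle point because widening the ring angle should be costly. The forecaster expected bromide to be a good leaving group. It thought the surrounding medium should ease the developing charge separation. The forecaster concluded that the barrier should stand above that of a primary bromide. The forecaster reasoned that two neutral molecules becoming two ions should end slightly uphill, because the new carbon-sulfur bond would be weaker than the broken carbon-bromine bond.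

Now we can turn to the calculation, and we need to settle what its energies refer to. Unless something else is named, an energy here is an electronic energy at ωB97M-V/def2-TZVP on geometries from B3LYP-D3(BJ)/ma-def2-SVP (with p functions on hydrogen) in a conductor-like polarizable continuum model of acetonitrile, and a barrier is counted from the separated molecules; the geometries were optimised in that medium too.

The calculation arrives at a barrier of 20.8 kcal/mol in electronic energy above the separated molecules at ωB97M-V/def2-TZVP//B3LYP-D3(BJ)/ma-def2-SVP (with p functions on hydrogen) in a conductor-like polarizable continuum model of acetonitrile. The blind forecast of 27.0 kcal/mol for the barrier in electronic energy above the separated molecules at ωB97M-V/def2-TZVP//B3LYP-D3(BJ)/ma-def2-SVP (with p functions on hydrogen) in a conductor-like polarizable continuum model of acetonitrile lies 6.2 kcal/mol over the calculated value.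

Your question really starts here, with the place from which we count. The two partners also form a complex at the reactant end of the path, and that minimum is a starting point of its own. Start from there and the same saddle point carries a barrier of 26.5 kcal/mol in electronic energy above the complex of the two partners at ωB97M-V/def2-TZVP//B3LYP-D3(BJ)/ma-def2-SVP (with p functions on hydrogen) in a conductor-like polarizable continuum model of acetonitrile.

How far apart do the two zeros lie with the method that produced the geometries? Counted from the complex of the two partners the barrier in electronic energy at B3LYP-D3(BJ)/ma-def2-SVP (with p functions on hydrogen) in a conductor-like polarizable continuum model of acetonitrile is 6.3 kcal/mol higher than counted from the separated molecules. One caution: in a basis of this size each partner borrows the other's basis functions once the two are close, which lowers the complex and the transition state by a few kcal/mol against the separated molecules (basis-set superposition).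

Next, keep the structures fixed and change only the method applied to them. With the saddle point and the minima on both sides kept as optimised at B3LYP-D3(BJ)/ma-def2-SVP (with p functions on hydrogen), the barrier in electronic energy above the separated molecules in a conductor-like polarizable continuum model of acetonitrile comes to 14.2 kcal/mol at B3LYP-D3(BJ)/ma-def2-SVP (with p functions on hydrogen), 15.4 kcal/mol at B3LYP-D3(BJ)/def2-TZVP, 19.5 kcal/mol at PBE0-D3(BJ)/def2-TZVP and 20.8 kcal/mol at ωB97M-V/def2-TZVP.

The far end of the step comes last. The blind forecast of 4.0 kcal/mol for the reaction energy in electronic energy between the separate, relaxed molecules of the two sides at ωB97M-V/def2-TZVP//B3LYP-D3(BJ)/ma-def2-SVP (with p functions on hydrogen) in a conductor-like polarizable continuum model of acetonitrile lies 10.1 kcal/mol over the calculated value. The step shows a reaction energy in electronic energy between the separate, relaxed molecules of the two sides at ωB97M-V/def2-TZVP//B3LYP-D3(BJ)/ma-def2-SVP (with p functions on hydrogen) in a conductor-like polarizable continuum model of acetonitrile that comes to -6.1 kcal/mol. The path ends on a reaction energy in electronic energy between the minima at the two ends of the path at ωB97M-V/def2-TZVP//B3LYP-D3(BJ)/ma-def2-SVP (with p functions on hydrogen) in a conductor-like polarizable continuum model of acetonitrile that comes to -5.7 kcal/mol. The same path carries a reaction energy in electronic energy between the minima at the two ends of the path at B3LYP-D3(BJ)/ma-def2-SVP (with p functions on hydrogen) in a conductor-like polarizable continuum model of acetonitrile that comes to -6.3 kcal/mol.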